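The question is how high the barrier of the step `C[C:8](=[NH:9])[CH3:7].NC[CH:5]=[CH2:6]>>C[C:8]([NH:9][CH:5](CN)[CH3:6])=[CH2:7]` comes out at three levels of theory, and how far those numbers stand apart.

In the first molecule, C8 carries two methyl groups, one of which is C7 with its hydrogen H7, and C8 is double-bonded to N9, which bears one hydrogen of its own. In the second molecule, C5 carries an aminomethyl group and is double-bonded to the methylene end C6.

Comparing the two sides of the drawn reaction, C5-N9 forms and C6-H7 forms, while C7-H7 breaks. C7-C8 rises to a double bond, and both C8-N9 and C5-C6 drop to a single bond. The hydrogen H7 thus passes from C7 to C6 in the same step. At the saddle point, the reacting atoms C5, C6, H7, C7, C8 and N9 form a ring of six atoms.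

The saddle point and the minima on both sides were optimised at B3LYP-D3(BJ)/def2-SVP. On those geometries, M06-2X/def2-TZVP and ωB97M-V/def2-TZVP are single points. How high is the barrier at each level, and how large is the shift at each single point?

Unless something else is named, an energy here is an electronic energy at B3LYP-D3(BJ)/def2-SVP in the gas phase, and a barrier is counted from the separated molecules. On this footing, the step has a barrier of 30.4 kcal/mol in electronic energy above the separated molecules at B3LYP-D3(BJ)/def2-SVP in the gas phase.

The first single point gives a barrier of 38.3 kcal/mol in electronic energy above the separated molecules at M06-2X/def2-TZVP//B3LYP-D3(BJ)/def2-SVP in the gas phase.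

The second single point gives a barrier of 39.0 kcal/mol in electronic energy above the separated molecules at ωB97M-V/def2-TZVP//B3LYP-D3(BJ)/def2-SVP in the gas phase.

Now the shifts, in the same order of levels. For the first single point, set against B3LYP-D3(BJ)/def2-SVP, M06-2X/def2-TZVP//B3LYP-D3(BJ)/def2-SVP raises the barrier, counted from the separated molecules, by 7.9 kcal/mol, both in electronic energy in the gas phase.

For the second single point, set against B3LYP-D3(BJ)/def2-SVP, ωB97M-V/def2-TZVP//B3LYP-D3(BJ)/def2-SVP raises the barrier, counted from the separated molecules, by 8.6 kcal/mol, both in electronic energy in the gas phase.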